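What exactly do we mean by the barrier when this bicyclic compound loses ethylene, and how high is it?

Look first at what sits where in `COC(OC)[C:10]1=[CH:5][C@@H:2]2[CH:6]=[CH:7][C@H:9]1[CH2:4][CH2:11]2>>COC(OC)[c:10]1[cH:5][cH:2][cH:6][cH:7][cH:9]1.[CH2:4]=[CH2:11]`. The dimethoxymethyl group sits on C10, and C10 is bonded to the bridgehead C9. The bridgehead C9 carries C4, the other bridgehead C2 carries C11, and C4 and C11 are joined to form a two-carbon bridge. In the remaining six-membered ring, C5 is doubly bonded to C10 and C6 is doubly bonded to C7.

As drawn, from left to right, this step is a retro-Diels-Alder loss of an alkene from a bicyclooctadiene to an arene.

C2-C11 and C9-C4 break, C4-C11 rises to a double bond, and the six-membered ring that remains is a benzene ring.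

What would one expect from the structures alone? The forecaster reasoned that both bonds would have to be substantially broken before the new ring paid anything back. It reasoned that the forming benzene ring would still ease the climb somewhat. The forecaster argued that the benzene ring and free ethylene would more than compensate for the two lost bonds, so the step should release energy overall.

Now to the calculation. Energies are given in electronic energy at ωB97M-V/def2-TZVP//B3LYP-D3(BJ)/def2-SVP in the gas phase, unless something else is named, and a barrier is counted from the reactant at its lowest located minimum.

For this step we have a 35.8 kcal/mol barrier in electronic energy above the reactant at its lowest located minimum at ωB97M-V/def2-TZVP//B3LYP-D3(BJ)/def2-SVP in the gas phase.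

The blind forecast of 37.0 kcal/mol for the barrier in electronic energy above the reactant at its lowest located minimum at ωB97M-V/def2-TZVP//B3LYP-D3(BJ)/def2-SVP in the gas phase was 1.2 kcal/mol too high, which counts as a hit.

Where does the count start? The path itself begins in a minimum of its own, and from that point the calculation has a 35.4 kcal/mol barrier in electronic energy above the minimum at the reactant end of the path at ωB97M-V/def2-TZVP//B3LYP-D3(BJ)/def2-SVP in the gas phase.

Next, keep the geometries and change the method. On the geometries optimised at B3LYP-D3(BJ)/def2-SVP, the saddle point's and those of the minima on both sides, the barrier in electronic energy above the reactant at its lowest located minimum in the gas phase comes to 29.4 kcal/mol at B3LYP-D3(BJ)/def2-SVP, 34.6 kcal/mol at M06-2X/6-31G(d), 35.5 kcal/mol at PBE0-D3(BJ)/def2-SVP, 38.0 kcal/mol at ωB97X-D/def2-SVP and 35.8 kcal/mol at ωB97M-V/def2-TZVP.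

What does each method do to the number from the geometry's own level? Set against B3LYP-D3(BJ)/def2-SVP, M06-2X/6-31G(d)//B3LYP-D3(BJ)/def2-SVP raises the barrier, counted from the reactant at its lowest located minimum, by 5.2 kcal/mol, both in electronic energy in the gas phase. In the same way, set against B3LYP-D3(BJ)/def2-SVP, PBE0-D3(BJ)/def2-SVP//B3LYP-D3(BJ)/def2-SVP raises the barrier, counted from the reactant at its lowest located minimum, by 6.1 kcal/mol, both in electronic energy in the gas phase. Likewise, set against B3LYP-D3(BJ)/def2-SVP, ωB97X-D/def2-SVP//B3LYP-D3(BJ)/def2-SVP raises the barrier, counted from the reactant at its lowest located minimum, by 8.7 kcal/mol, both in electronic energy in the gas phase.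

The last question about the barrier is the surrounding medium. Going from the gas phase to a conductor-like polarizable continuum model of acetonitrile at B3LYP-D3(BJ)/def2-SVP, in electronic energy, moves the barrier, counted from the reactant at its lowest located minimum, by 0.1 kcal/mol, which counts as about the same. Going from the gas phase to the SMD (solvation model based on density) continuum model of acetonitrile at B3LYP-D3(BJ)/def2-SVP, in electronic energy, moves the barrier, counted from the reactant at its lowest located minimum, by 0.3 kcal/mol, which counts as about the same. Going from the gas phase to a conductor-like polarizable continuum model of toluene at B3LYP-D3(BJ)/def2-SVP, in electronic energy, moves the barrier, counted from the reactant at its lowest located minimum, by 0.1 kcal/mol, which counts as about the same. Going from the gas phase to the SMD (solvation model based on density) continuum model of toluene at B3LYP-D3(BJ)/def2-SVP, in electronic energy, moves the barrier, counted from the reactant at its lowest located minimum, by 0.5 kcal/mol, which counts as about the same.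

Finally, where does the step lead?

The path ends with a reaction energy in electronic energy between the minima at the two ends of the path at ωB97M-V/def2-TZVP//B3LYP-D3(BJ)/def2-SVP in the gas phase that comes to -2.9 kcal/mol.

The same path has a reaction energy in electronic energy between the minima at the two ends of the path at B3LYP-D3(BJ)/def2-SVP in the gas phase that comes to -8.1 kcal/mol.

The separated products give a reaction energy in electronic energy between the separate, relaxed molecules of the two sides at ωB97M-V/def2-TZVP//B3LYP-D3(BJ)/def2-SVP in the gas phase that comes to 1.4 kcal/mol.

The blind forecast of -20.0 kcal/mol for the reaction energy in electronic energy between the separate, relaxed molecules of the two sides at ωB97M-V/def2-TZVP//B3LYP-D3(BJ)/def2-SVP in the gas phase was 21.4 kcal/mol too low.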